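I look at who sits where. In `FC(F)(F)c1cccc(-[c:3]2[n:2][n:10][cH:5][n:4][n:7]2)c1` the six-membered ring holds four nitrogens and two carbons. C3 carries a phenyl ring with a trifluoromethyl group in the meta position, and C5 carries only a hydrogen. In `CO[C:9]#[CH:1]` C9 carries the methoxy group and C1 carries a hydrogen. The product is `CO[C:9]1=[CH:1][C@H:5]2[N:10]=[N:2][C@:3]1(c1cccc(C(F)(F)F)c1)[N:7]=[N:4]2`.

As drawn, from left to right, this step is a Diels-Alder reaction of an azine with an alkyne.

I read the changes off the drawing. C3-C9 forms and C5-C1 forms, so two new bonds join the alkyne carbons to the ring carbons. C9-C1 goes from triple to double. N2-N10 rises to a double bond, and N7-N4 rises to a double bond. C3-N2, C3-N7, N4-C5 and N10-C5 each drop to a single bond. In the product, C3 and C5 are linked by three bridges of two atoms each.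

The saddle point and the minima on both sides were optimised at B3LYP-D3(BJ)/def2-SVP. Every other level here is a single point on those structures. That is my frame, and I ask three things. How high is the barrier at the geometry's own level? What does each other level give for this saddle point? How far does each of those values sit from the one at the geometry's own level?

I fix the terms now: unless something else is named, an energy here is an electronic energy at B3LYP-D3(BJ)/def2-SVP in the gas phase and a barrier is counted from the separated molecules. For this step the calculation finds a 9.3 kcal/mol barrier in electronic energy above the separated molecules at B3LYP-D3(BJ)/def2-SVP in the gas phase.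

I hold the functional and take another basis set. That brings a 7.3 kcal/mol barrier in electronic energy above the separated molecules at B3LYP-D3(BJ)/6-31G(d)//B3LYP-D3(BJ)/def2-SVP in the gas phase. Next I keep the basis set of the geometry and take another functional. There the saddle point has a 6.8 kcal/mol barrier in electronic energy above the separated molecules at PBE0-D3(BJ)/def2-SVP//B3LYP-D3(BJ)/def2-SVP in the gas phase. Then I change both functional and basis set. Computed that way, the saddle point has a 16.7 kcal/mol barrier in electronic energy above the separated molecules at ωB97X-D/def2-TZVP//B3LYP-D3(BJ)/def2-SVP in the gas phase.

Now the two ends of the step, level by level. I start from the geometry's own level, with a reaction energy of -44.1 kcal/mol in electronic energy between the separate, relaxed molecules of the two sides at B3LYP-D3(BJ)/def2-SVP in the gas phase. The second basis set brings a reaction energy of -47.0 kcal/mol in electronic energy between the separate, relaxed molecules of the two sides at B3LYP-D3(BJ)/6-31G(d)//B3LYP-D3(BJ)/def2-SVP in the gas phase. The second functional brings a reaction energy of -53.0 kcal/mol in electronic energy between the separate, relaxed molecules of the two sides at PBE0-D3(BJ)/def2-SVP//B3LYP-D3(BJ)/def2-SVP in the gas phase. The remaining level brings a reaction energy of -43.2 kcal/mol in electronic energy between the separate, relaxed molecules of the two sides at ωB97X-D/def2-TZVP//B3LYP-D3(BJ)/def2-SVP in the gas phase.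

Back to the saddle point, and to my third question. I take the levels in the same order. To begin, in electronic energy in the gas phase, the change from B3LYP-D3(BJ)/def2-SVP to B3LYP-D3(BJ)/6-31G(d)//B3LYP-D3(BJ)/def2-SVP lowers the barrier, counted from the separated molecules, by 2.0 kcal/mol. Then, in electronic energy in the gas phase, the change from B3LYP-D3(BJ)/def2-SVP to PBE0-D3(BJ)/def2-SVP//B3LYP-D3(BJ)/def2-SVP lowers the barrier, counted from the separated molecules, by 2.5 kcal/mol. And in electronic energy in the gas phase, the change from B3LYP-D3(BJ)/def2-SVP to ωB97X-D/def2-TZVP//B3LYP-D3(BJ)/def2-SVP raises the barrier, counted from the separated molecules, by 7.4 kcal/mol.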